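Notes to self, bonds to track in `CC(=O)N(C)[CH2:1][CH2:8][O:7][C:9](C)=[O:6]>>C[C:9]([OH:6])=[O:7].CC(=O)N(C)[CH:1]=[CH2:8]`: H1-O6 forms, H1-C1 breaks, C8-O7 breaks. From the drawn structures, C1-C8 rises to a double bond, O7-C9 rises to a double bond, and C9-O6 drops to a single bond. Reading the atoms: C1 carries the amide nitrogen and H1, C8 is joined to C1 and carries O7, and C9 holds O7, O6 and a methyl group. H1 has to travel from C1 to O6. At the transition state, the reacting atoms H1, C1, C8, O7, C9 and O6 form a ring of six atoms. As drawn, from left to right, this step is an ester pyrolysis (syn elimination of an acid from a carboxylic or carbonic ester). One molecule, `CC(=O)OCCN(C)C(C)=O`, goes in, and two come out: the acid `CC(=O)O` and the alkene `C=CN(C)C(C)=O`.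

What do I want pinned down for later? How high is this saddle point, and from which point am I counting? How far does the number move when the level changes on the same geometries? What does a continuum solvent do to it? And where does the step end?

Convention for these notes: here the level is ωB97M-V/def2-TZVP//B3LYP-D3(BJ)/def2-SVP in the gas phase, energies are told in electronic energy and a barrier is measured from the reactant at its lowest located minimum, save where something else is named. On that footing, the calculation finds a barrier that comes to 54.9 kcal/mol above the reactant at its lowest located minimum, in electronic energy at ωB97M-V/def2-TZVP//B3LYP-D3(BJ)/def2-SVP in the gas phase.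

Now the starting point of the count. The path has a reactant end, and the minimum there is a starting point of its own. The same saddle point carries a barrier that comes to 54.1 kcal/mol above the minimum at the reactant end of the path, in electronic energy at ωB97M-V/def2-TZVP//B3LYP-D3(BJ)/def2-SVP in the gas phase.

Next, keep the structures and change the level. One set of structures, the saddle point and the minima on both sides as optimised at B3LYP-D3(BJ)/def2-SVP, gives a barrier in electronic energy above the reactant at its lowest located minimum in the gas phase of 50.8 kcal/mol at B3LYP-D3(BJ)/def2-SVP, 53.2 kcal/mol at B3LYP/6-31G(d), 53.4 kcal/mol at B3LYP-D3(BJ)/6-31G(d), 54.3 kcal/mol at ωB97X-D/def2-TZVP and 54.9 kcal/mol at ωB97M-V/def2-TZVP. I want each shift against the level of the geometries written out, so here they are, one at a time. For the plain hybrid with the small basis, going from B3LYP-D3(BJ)/def2-SVP to B3LYP/6-31G(d)//B3LYP-D3(BJ)/def2-SVP, in electronic energy in the gas phase, raises the barrier, counted from the reactant at its lowest located minimum, by 2.4 kcal/mol. Adding the dispersion term to that one, going from B3LYP-D3(BJ)/def2-SVP to B3LYP-D3(BJ)/6-31G(d)//B3LYP-D3(BJ)/def2-SVP, in electronic energy in the gas phase, raises the barrier, counted from the reactant at its lowest located minimum, by 2.6 kcal/mol. On the same structures, going from B3LYP-D3(BJ)/def2-SVP to ωB97X-D/def2-TZVP//B3LYP-D3(BJ)/def2-SVP, in electronic energy in the gas phase, raises the barrier, counted from the reactant at its lowest located minimum, by 3.5 kcal/mol.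

Last comes the medium. At B3LYP-D3(BJ)/def2-SVP, in electronic energy, a conductor-like polarizable continuum model of acetonitrile in place of the gas phase moves the barrier, counted from the reactant at its lowest located minimum, by 0.0 kcal/mol: the two values count as about the same. Alongside it, at B3LYP-D3(BJ)/def2-SVP, in electronic energy, the SMD (solvation model based on density) continuum model of acetonitrile in place of the gas phase moves the barrier, counted from the reactant at its lowest located minimum, by 0.3 kcal/mol: the two values count as about the same. The second solvent gets the same two treatments. At B3LYP-D3(BJ)/def2-SVP, in electronic energy, a conductor-like polarizable continuum model of toluene in place of the gas phase moves the barrier, counted from the reactant at its lowest located minimum, by 0.1 kcal/mol: the two values count as about the same. With the other model, at B3LYP-D3(BJ)/def2-SVP, in electronic energy, the SMD (solvation model based on density) continuum model of toluene in place of the gas phase moves the barrier, counted from the reactant at its lowest located minimum, by 0.1 kcal/mol: the two values count as about the same.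

Now the far end of the step, the acid and the alkene. This step has a reaction energy that comes to 4.6 kcal/mol between the minima at the two ends of the path, in electronic energy at B3LYP-D3(BJ)/def2-SVP in the gas phase. It also has a reaction energy that comes to 5.6 kcal/mol between the minima at the two ends of the path, in electronic energy at ωB97M-V/def2-TZVP//B3LYP-D3(BJ)/def2-SVP in the gas phase.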